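Start with what sits on the atoms that will react. Here is the ring partner, `C[c:11]1[n:8][n:10][cH:6][n:4][n:9]1`: C11 carries a methyl group, and C6 carries a single hydrogen. The neighbours of these two carbons inside the ring are all nitrogens: N8 and N9 flank C11, while N10 and N4 flank C6. Here is the other partner, `CC(=O)O[CH:1]=[CH2:7]`: C1 bears the oxygen of an ester group and one hydrogen, and C7 is a bare methylene end. What does the ring look like as a whole? It has six atoms, four of them nitrogen and two of them carbon. C11 and C6 stand opposite each other across it.

Now set the two partners side by side, with the product on the right: `C[c:11]1[n:8][n:10][cH:6][n:4][n:9]1.CC(=O)O[CH:1]=[CH2:7]>>CC(=O)O[C@@H:1]1[C@H:6]2[N:10]=[N:8][C@:11](C)([N:9]=[N:4]2)[CH2:7]1`.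

As drawn, from left to right, this step is a Diels-Alder reaction of an azine with an alkene.

What must change to get from left to right? Two bonds form, C11-C7 and C6-C1. C7-C1 drops to a single bond. N9-N4 and N8-N10 each rise to a double bond, and the four ring bonds C11-N9, C11-N8, N4-C6 and N10-C6 drop to single bonds. Trace the product with your finger. C11 and C6 are linked through C7 and C1, through N9 and N4, and through N8 and N10. The methyl-bearing C11 is bonded to the methylene end C7, and C6 is bonded to C1, the carbon with the ester oxygen.

What would you make of this from the drawing alone? From the structures one would expect the ester oxygen on C1 to make C7 the electron-rich end of the alkene. The forecaster reasoned that C7 should reach toward the ring first, so that C11-C7 would change before C6-C1. C1 was expected to lag, with a partial positive character that the oxygen lone pair should stabilise. The forecaster expected a single stage all the same, since both ring carbons should be electrophilic and the second bond should close smoothly as the first tightens. The forecaster reasoned that the methyl group and the ester oxygen would temper the reactivity of the ring, and it judged the barrier from that. The forecaster expected a strongly exothermic step, so the transition state should be early.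

Now leave the expectations and follow the path from the reactant end. Two conventions come next. Unless something else is named, an energy here is an electronic energy at B3LYP-D3(BJ)/def2-SVP in the gas phase, and a barrier is counted from the complex of the two partners. By bond order is meant the Wiberg bond order in the IAO basis.

Where should your eye go along the path? It belongs on the two carbon-carbon distances, C11-C7 and C6-C1. In the calculation, at 27% of the stretch of the path in which the bonds change the electronic energy at B3LYP-D3(BJ)/def2-SVP in the gas phase is 13.3 kcal/mol above the complex of the two partners, with C11-C7 at 2.33 Å (bond order 0.16), C6-C1 at 2.44 Å (0.12).

How high is the top of the path? The climb comes out as an 18.8 kcal/mol barrier in electronic energy above the complex of the two partners at B3LYP-D3(BJ)/def2-SVP in the gas phase. Beside it stands a 20.7 kcal/mol barrier in electronic energy above the complex of the two partners at ωB97M-V/def2-TZVP//B3LYP-D3(BJ)/def2-SVP in the gas phase. On the height itself, the blind forecast of 18.0 kcal/mol for the barrier in electronic energy above the complex of the two partners at B3LYP-D3(BJ)/def2-SVP in the gas phase lies 0.8 kcal/mol under the calculated value and counts as a hit.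

Where does the transition state lie? The transition state lies at 53% of the stretch of the path in which the bonds change. As for its position, the blind forecast that the transition state would be early does not hold: judged by how far the bond changes have come, the transition state is central.

Do C11-C7 and C6-C1 change together or one after the other? The forecast that C11-C7 would change before C6-C1 along the path stays open: the calculation does not settle it.

And the overall shape of the path? The forecast that the path would run in one stage holds: the path has a single stage.

Past the top, keep your eye on the same two distances. In the computed path, at 99% of the stretch of the path in which the bonds change the electronic energy at B3LYP-D3(BJ)/def2-SVP in the gas phase is 7.2 kcal/mol below the complex of the two partners, with C11-C7 at 1.61 Å (bond order 0.91), C6-C1 at 1.70 Å (0.86).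

At 99% of that stretch the path is not yet at its end: the energy there lies 5.4 kcal/mol above the minimum at the product end of the path. The calculation gives a reaction energy in electronic energy between the minima at the two ends of the path at B3LYP-D3(BJ)/def2-SVP in the gas phase that comes to -12.6 kcal/mol. This step's reaction energy is better taken from ωB97M-V/def2-TZVP, which on the same geometries gives -18.6 kcal/mol.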